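Which bonds change in the step `Br[C:3]([CH2:1][O:4][CH:6]=[CH2:2])=[CH2:7]>>Br[C:3](=[CH2:1])[CH2:7][CH2:2][CH:6]=[O:4]`, and how high is its barrier?

At the transition state the reacting atoms form a ring of six atoms in a boat shape: C1, C3, C7, C2, C6 and O4. All six stand in the reactant `[CH2:2]=[CH:6][O:4][CH2:1][C:3](=[CH2:7])Br` as an open chain that runs from C7 through C3, C1, O4 and C6 to C2. That chain has a carbon-carbon double bond at each of its two ends, with C1 and O4 in between, joined by single bonds. C7 and C2 are the two methylene ends of the chain. Bromine stands on C3, and C3 keeps it in the product `[CH2:1]=[C:3](Br)[CH2:7][CH2:2][CH:6]=[O:4]`. Neither side bears a formal charge and both sides hold the same atoms, so one molecule turns into an isomer of itself. No hydrogen moves: C1, C2 and C7 carry two hydrogens on both sides, and C6 carries one.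

The two methylene ends meet: C2-C7 forms, a new carbon-carbon bond. At the other side of the chain, O4-C1 breaks, in the same step. The other four bonds in the chain change their order: C6-O4 rises to a double bond, C1-C3 rises to a double bond, C2-C6 drops to a single bond and C3-C7 drops to a single bond. The product reads as a new chain from C1 through C3, C7, C2 and C6 to O4. Its C1 is the methylene end of a double bond on the bromine-bearing C3, and its C6 and O4 form an aldehyde group.

Each number in a solvent rests on single points at the gas-phase geometries, in electronic energy at B3LYP-D3(BJ)/def2-SVP, and is set against the gas phase; the barrier is counted from the minimum at the reactant end of the path; up to 0.5 kcal/mol counts as about the same. C1 and O4 are the atoms that part, and C2 and C7 are the atoms that meet. The calculation gives the step a barrier of 30.4 kcal/mol in the gas phase. In the conductor-like model acetonitrile lowers the barrier by 0.7 kcal/mol and toluene lowers it by 0.3 kcal/mol: the second counts as about the same as in the gas phase. C3 keeps its bromine on both sides of the step. In SMD acetonitrile lowers the barrier by 0.9 kcal/mol and toluene lowers it by 0.8 kcal/mol. C6 carries its one hydrogen on both sides, with a double bond to C2 in the reactant and a double bond to O4 in the product. Which of the two continuum models is used, the conductor-like one or SMD, moves the barrier by no more than 0.5 kcal/mol for either solvent. O4 is joined to two carbons in the reactant and to C6 alone in the product. By charge is meant the IAO charge. The labelled atoms are the six chain atoms C1, C2, C3, C6, C7 and O4 as drawn, and at them C2-C7 forms, O4-C1 breaks, C6-O4 rises to a double bond, C1-C3 rises to a double bond, C2-C6 drops to a single bond and C3-C7 drops to a single bond. Signs aside, the labelled atoms bear 0.13 e more charge at the transition state than at the reactant end of the path. In every 100 steps computed alike whose labelled atoms bear over 0.10 e more charge, signs aside, at the transition state, acetonitrile in the conductor-like model lowers the barrier in 64, raises it in 16 and leaves it about the same in 20: this step belongs to the 64 with the lower barrier; in SMD acetonitrile lowers this step's barrier.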